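Start with what sits around the reacting atoms in `CO[C:11]1=[C:8](C)[C@@H:3]2[CH:7]=[C:5](C)[C@H:9]1[O:6][C:4]2=O`. C3 and C9 are the two bridgeheads of a bicyclic lactone. The bridge between them consists of the carbonyl carbon C4, bonded to C3, and the ring oxygen O6, bonded to C9. C9 has as neighbours C11, which carries the methoxy group, and C5, which carries a methyl group. C3 has as neighbours C8, which carries the other methyl group, and the unsubstituted C7. The step cuts the bridge out: C3-C4 breaks and C9-O6 breaks. What remains is the arene `COc1cc(C)ccc1C`, and the bridge leaves as `O=C=O`.

From the structures one would expect a large release of energy. The forecaster reasoned that the products gain a benzene ring and a very stable small molecule, while only a bridged lactone is given up. For the climb, the forecaster pictured a thermally allowed pericyclic loss of the bridge. It reasoned that the benzene ring taking shape and the strong carbonyl bond of the leaving fragment should steady the saddle point. The forecaster thought that the methoxy group on C11, next to C9, would ease the departure of O6 and that the methyl groups would add a small help.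

To put energies on this, a convention has to be fixed: the level is ωB97M-V/def2-TZVP//B3LYP-D3(BJ)/def2-SVP in the gas phase and the energies are given in electronic energy, unless something else is named; a barrier is counted from the reactant at its lowest located minimum. For the saddle point the calculation finds a barrier of 20.5 kcal/mol in electronic energy above the reactant at its lowest located minimum at ωB97M-V/def2-TZVP//B3LYP-D3(BJ)/def2-SVP in the gas phase. The blind forecast of 26.0 kcal/mol for the barrier in electronic energy above the reactant at its lowest located minimum at ωB97M-V/def2-TZVP//B3LYP-D3(BJ)/def2-SVP in the gas phase was 5.5 kcal/mol too high. The products are reached with a reaction energy of -44.1 kcal/mol in electronic energy between the separate, relaxed molecules of the two sides at ωB97M-V/def2-TZVP//B3LYP-D3(BJ)/def2-SVP in the gas phase. On that side of the ledger, the blind forecast of -40.0 kcal/mol for the reaction energy in electronic energy between the separate, relaxed molecules of the two sides at ωB97M-V/def2-TZVP//B3LYP-D3(BJ)/def2-SVP in the gas phase was 4.1 kcal/mol too high.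

The same saddle point can be quoted in other ways. One choice is the starting point of the count, and following the path back from the saddle point yields a barrier of 20.5 kcal/mol in electronic energy above the minimum at the reactant end of the path at ωB97M-V/def2-TZVP//B3LYP-D3(BJ)/def2-SVP in the gas phase. Another choice is the method applied to the fixed geometries: on the geometries optimised at B3LYP-D3(BJ)/def2-SVP, the saddle point's and those of the minima on both sides, the barrier in electronic energy above the reactant at its lowest located minimum in the gas phase comes to 15.6 kcal/mol at B3LYP-D3(BJ)/def2-SVP, 15.4 kcal/mol at B3LYP/6-31G(d), 20.7 kcal/mol at M06-2X/6-311+G(d,p) and 20.5 kcal/mol at ωB97M-V/def2-TZVP. Set against the method that produced the geometries, in electronic energy in the gas phase, the change from B3LYP-D3(BJ)/def2-SVP to B3LYP/6-31G(d)//B3LYP-D3(BJ)/def2-SVP moves the barrier, counted from the reactant at its lowest located minimum, by 0.2 kcal/mol, which counts as about the same. For the next one, in electronic energy in the gas phase, the change from B3LYP-D3(BJ)/def2-SVP to M06-2X/6-311+G(d,p)//B3LYP-D3(BJ)/def2-SVP raises the barrier, counted from the reactant at its lowest located minimum, by 5.2 kcal/mol.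

The surroundings come at the end. Going from the gas phase to the SMD (solvation model based on density) continuum model of toluene at B3LYP-D3(BJ)/def2-SVP, in electronic energy, moves the barrier, counted from the reactant at its lowest located minimum, by 0.9 kcal/mol, which counts as about the same. With the polar medium, going from the gas phase to the SMD (solvation model based on density) continuum model of acetonitrile at B3LYP-D3(BJ)/def2-SVP, in electronic energy, lowers the barrier, counted from the reactant at its lowest located minimum, by 1.8 kcal/mol. In the other continuum treatment, going from the gas phase to a conductor-like polarizable continuum model of acetonitrile at B3LYP-D3(BJ)/def2-SVP, in electronic energy, lowers the barrier, counted from the reactant at its lowest located minimum, by 2.0 kcal/mol.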